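`O=[C:8]1[CH2:4][CH:5]=[C:7](Cl)[C@H:1](c2ccccc2)[O:6]1>>O=[C:8]=[O:6].Cl/[C:7]([CH:5]=[CH2:4])=[CH:1]/c1ccccc1`

`O=[C:8]1[CH2:4][CH:5]=[C:7](F)[C@@H:1](c2ccccc2)[O:6]1>>O=[C:8]=[O:6].F/[C:7]([CH:5]=[CH2:4])=[CH:1]/c1ccccc1`

The two reactions shown share their class: either one, taken from left to right as drawn, is a retro-hetero-Diels-Alder loss of carbon dioxide from a 3,6-dihydro-2-pyranone to a diene.

Same in both: the left-hand side is one molecule, a six-membered ring with a carbonyl group and a phenyl substituent, and the right-hand side is two molecules, carbon dioxide and a phenyl-substituted diene. Going round the ring: C8 carries the carbonyl oxygen, C4 is the methylene carbon, C5 and C7 share the ring double bond, C1 holds the phenyl group, and O6 links back to C8. Gone on the right: C4-C8 and C1-O6 break, which opens the ring. C5-C7 drops to a single bond. C4-C5 rises to a double bond, and so do C7-C1 and O6-C8. Carbon dioxide ends up with C8 and O6; the diene chain runs C4, C5, C7, C1, with the phenyl group on C1. The changed group: the chloro member has chlorine on C7, the fluoro member has fluorine there. On the left-hand side this halogen sits on a ring double-bond carbon bonded to C1. On the right-hand side it sits on an inner carbon of the diene. Either way, it stands directly on an atom whose bonds change.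

The reaction energies compared are electronic ones, for the gas phase; reactants and products keep the structures optimised at B3LYP-D3(BJ)/def2-SVP, at whichever level their energy is computed; for both members the reaction energy is taken between the separate, relaxed molecules of the two sides, right-hand side less left-hand side; a difference of 1.0 kcal/mol or less is too close to call; above that, the lower reaction energy is the more negative or less positive one.

The chloro member's reaction energy at B3LYP/def2-SVP amounts to -6.3 kcal/mol, the fluoro member's to -7.6 kcal/mol; the fluoro member's reaction energy is the lower of the two, by 1.3 kcal/mol.

The reaction energies at B3LYP-D3(BJ)/def2-SVP are -0.1 kcal/mol (the chloro member) and -2.0 kcal/mol (the fluoro member): the fluoro member is lower in reaction energy by 1.9 kcal/mol.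

On paper, the fluoro member's reaction forwards and the chloro member's backwards add up to an exchange, whose energy is the fluoro member's reaction energy less the chloro member's.

On going from B3LYP/def2-SVP to B3LYP-D3(BJ)/def2-SVP the reaction energy of the chloro member shifts by +6.2 kcal/mol, the one of the fluoro member by +5.6 kcal/mol; the difference was -1.3 kcal/mol and becomes -1.9 kcal/mol: a change of 0.6 kcal/mol.

For this class the count runs over 387 pairs, which draw on 306 reactions: by size, reaction energies shift by 4.5 kcal/mol in the median and differences change by 0.4 kcal/mol; eight in ten differences change by no more than 0.9 kcal/mol; a lower member is named at B3LYP/def2-SVP in 276 pairs; at B3LYP-D3(BJ)/def2-SVP that member stays lower in 258, gives way in none, and the call is too close in 18; this pair was itself counted.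

In the case of one more pair from this class, estimate the difference at B3LYP-D3(BJ)/def2-SVP by the one at B3LYP/def2-SVP; eight times out of ten the two lie within 0.9 kcal/mol; of the 276 ranked pairs the ranking survives in 258; single reaction energies are shifted at least twice as much, 4.5 kcal/mol against 0.4 kcal/mol in the median; whether either level is right in itself, these counts do not say.

The rule, applied to this pair, misses by 0.6 kcal/mol, within the 0.9 kcal/mol allowed; and the fluoro member keeps the lower reaction energy from B3LYP/def2-SVP to B3LYP-D3(BJ)/def2-SVP.

How often such an estimate holds was counted on some computed cases of the class; for further cases it may hold less often.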